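You asked: how high is the barrier of this step, and which of its several numbers is the barrier?

Start with what is drawn: `CCC[B:1](CCC)[CH2:9][C:4](C)=[O:2]>>CCC[B:1](CCC)[O:2][C:4](C)=[CH2:9]`. On the left, B1 carries two propyl groups and the methylene carbon C9, and C9 is joined to C4, which bears a methyl group and a double bond to O2. On the right, B1 sits on O2, and C4 keeps its methyl group. B1-O2 forms and B1-C9 breaks, while C9-C4 rises to a double bond and C4-O2 drops to a single bond. The step drawn here, read from left to right, is a 1,3-shift of boron from carbon to oxygen in an alpha-boryl ketone.

From the structures one would expect the empty orbital on boron to take up a lone pair of O2 as B1-C9 stretches. The forecaster reasoned that this donation would stabilize the transition state, and that the two small propyl groups would leave the approach of oxygen open. The forecaster judged the boron-oxygen bond to be far stronger than the boron-carbon bond. It concluded that this gain would outweigh the loss of the carbonyl, and that the product should lie downhill.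

Before any energy, one agreement: barriers are counted from the reactant at its lowest located minimum; unless something else is named they are given in electronic energy, in the gas phase, at ωB97M-V/def2-TZVP//B3LYP-D3(BJ)/def2-SVP. On that count the calculation gives a barrier of 8.2 kcal/mol in electronic energy above the reactant at its lowest located minimum at ωB97M-V/def2-TZVP//B3LYP-D3(BJ)/def2-SVP in the gas phase. The blind forecast of 14.0 kcal/mol for the barrier in electronic energy above the reactant at its lowest located minimum at ωB97M-V/def2-TZVP//B3LYP-D3(BJ)/def2-SVP in the gas phase lies 5.8 kcal/mol over the calculated value.

That figure is the bare electronic one, the first rung of a ladder. The next rung is a barrier of 7.4 kcal/mol in electronic energy with zero-point energy above the reactant at its lowest located minimum at ωB97M-V/def2-TZVP//B3LYP-D3(BJ)/def2-SVP in the gas phase. Enthalpy comes next, with a barrier of 7.1 kcal/mol in enthalpy above the reactant at its lowest located minimum at ωB97M-V/def2-TZVP//B3LYP-D3(BJ)/def2-SVP in the gas phase. The free energy of activation is the free-energy difference between the saddle point and the reactant, the quantity that enters the rate of a step at a given temperature and standard state. The harmonic treatment shows a barrier of 7.3 kcal/mol in free energy (harmonic, 1 atm) above the reactant at its lowest located minimum at ωB97M-V/def2-TZVP//B3LYP-D3(BJ)/def2-SVP in the gas phase. Moving the standard state brings a barrier of 7.3 kcal/mol in free energy (harmonic, 1 M) above the reactant at its lowest located minimum at ωB97M-V/def2-TZVP//B3LYP-D3(BJ)/def2-SVP in the gas phase. The low modes after Grimme give a barrier of 7.5 kcal/mol in free energy (low modes after Grimme, 1 atm) above the reactant at its lowest located minimum at ωB97M-V/def2-TZVP//B3LYP-D3(BJ)/def2-SVP in the gas phase, and the same treatment gives a barrier of 7.5 kcal/mol in free energy (low modes after Grimme, 1 M) above the reactant at its lowest located minimum at ωB97M-V/def2-TZVP//B3LYP-D3(BJ)/def2-SVP in the gas phase.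

Now ask where the count begins. The minimum at the reactant end of the path is a starting point of its own, and from there the calculation has a barrier of 7.1 kcal/mol in electronic energy above the minimum at the reactant end of the path at ωB97M-V/def2-TZVP//B3LYP-D3(BJ)/def2-SVP in the gas phase.

Last, where does the step lead? The path closes with a reaction energy of -17.6 kcal/mol in electronic energy between the minima at the two ends of the path at ωB97M-V/def2-TZVP//B3LYP-D3(BJ)/def2-SVP in the gas phase. The step also has a reaction energy of -18.8 kcal/mol in electronic energy between the minima at the two ends of the path at B3LYP-D3(BJ)/def2-SVP in the gas phase. The relaxed molecules show a reaction energy of -17.0 kcal/mol in electronic energy between the separate, relaxed molecules of the two sides at ωB97M-V/def2-TZVP//B3LYP-D3(BJ)/def2-SVP in the gas phase. The blind forecast of -20.0 kcal/mol for the reaction energy in electronic energy between the separate, relaxed molecules of the two sides at ωB97M-V/def2-TZVP//B3LYP-D3(BJ)/def2-SVP in the gas phase lies 3.0 kcal/mol under the calculated value.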